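`[Pd+:2]<-1<-2(<-[CH2:3]=[CH:1]1C#N)([c:6]1cn(c([nH]c1=O)=O)C[C@@]1(C)C(C)(C)[C@H](CC1)CO)<-[P:5](C)(C)CC[P:4]2(C)C`

Next to Pd2 sit the phosphorus atoms P4 and P5, the ring carbon C6 of a uracil, and the alkene carbons C1 and C3, with a nitrile on C1. The step is drawn here: `[Pd+:2]<-1<-2(<-[CH2:3]=[CH:1]1C#N)([c:6]1cn(c([nH]c1=O)=O)C[C@@]1(C)C(C)(C)[C@H](CC1)CO)<-[P:5](C)(C)CC[P:4]2(C)C>>[Pd+:2]<-12(<-[P:4](CC[P:5]1(C)C)(C)C)<-[c:6]1(c([nH]c(=O)n(C[C@]3(C([C@@H](CO)CC3)(C)C)C)c1)=O)[CH2:3][C@H:1]2C#N`. The uracil nitrogen carries a methylene leading to a cyclopentane ring with a hydroxymethyl group. The step is the shift of an aryl carbon from cationic palladium to a bound alkene. At the start Pd2 carries bis(dimethylphosphino)ethane. The energies and geometries were taken from the neural network potential OrbMol v2. As drawn, C6-C3 forms, Pd2-C3 breaks and Pd2-C6 loosens. C6 stays on Pd2 at the end in a looser hold, drawn as an arrow. This is a single step of the cycle, from a complex taken as formed. At the start C6 stands across Pd2 from P5, at the end C1 from P4, and no rearranged form was examined. At the start the alkene already lies in the plane of the other ligands, and the cost of turning it from an upright form is not counted. The system holds a single positive charge, with no counterion.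

The forecaster had the structures, the type of step, the method and a remark on the start, but no number. The forecaster reasoned that the alkene needed no costly rotation, only a small twist on the way to the saddle point, and that the strong donor P5 had already weakened the hold of Pd2 on C6. It judged that the compact, rigid chelate left the cationic metal electrophilic and open, and that the remote cyclopentane arm would matter little. It pictured the uracil ring turning roughly perpendicular to the coordination plane, its pi system helping the shift to C3, the unsubstituted carbon, which would leave the metal on C1 beside the electron-withdrawing nitrile, the outcome it took as the better one. The electron-poor uracil seemed a somewhat weaker migrating group, and the nitrile-bearing alkene seemed to hold on mainly through back-donation, so it placed the barrier a little above that of a simple alkene. A strong carbon-carbon sigma bond replacing the alkene pi bond argued for a downhill step, but the open site at the metal, only partly repaid by the loosened contact to C6 or the nearby carbonyl oxygen, kept its estimate moderate. For this shift it pictured a fairly early to central saddle point, with the Pd2-C6 bond stretched only a little.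

OrbMol v2 approximates ωB97M-V/def2-TZVPD, and a small network taught at that level on like steps corrected the electronic energies. The electronic energies hold no zero-point energy. The scale is gas-phase electronic energy, from the starting minimum, unless noted. The computation yields an 8.3 kcal/mol barrier in electronic energy. One starting conformer stands behind the barrier. The profile also holds a barrier of 28.4 kcal/mol in electronic energy for the way back. The end lies 20.1 kcal/mol below the start in electronic energy. Beside these stands 9.2 kcal/mol as the free energy of activation at 298 K and one atmosphere (low modes after Grimme). Thermal terms were taken from the potential without the correction. In free energy at 298 K, the end minus the start is -17.1 kcal/mol.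

The geometry comes next, starting with the bonds that change. At the top C6-C3 reads 2.05 Å; it is 2.70 Å at the outset and 1.52 Å at the finish. Pd2-C6 goes from 2.07 Å at the outset to 2.13 Å at the top. Pd2-C3 measures 2.42 Å at the top, against 2.37 Å at the outset and 2.70 Å at the finish. The bonds around the alkene carbons read as follows. C1-C3 moves from 1.36 Å through 1.42 Å at the top to 1.53 Å. Pd2-C1 moves from 2.16 Å at the top to 2.07 Å at the finish. The angle C6-Pd2-C1 is 108° at the outset and 89° at the top. The phosphorus atoms complete the picture. Pd2-P4 comes to 2.28 Å at the top, against 2.25 Å at the outset and 2.38 Å at the finish. Pd2-P5 passes from 2.35 Å through 2.29 Å at the top to 2.24 Å.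

Each forecast number now meets its computed counterpart. The guess of 14.0 kcal/mol for the barrier in electronic energy ended up 5.7 kcal/mol too high. For end minus start in electronic energy the guess stood at -13.0 kcal/mol, 7.1 kcal/mol too high. For C6-C3 in the transition state the guess, 2.05 Å, equals what was computed. The forecast of 2.13 Å for Pd2-C6 in the transition state met the computed value.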